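Three bonds have to be made and two broken in `C/[CH:8]=[CH:10]\Cl.Clc1ccc([C:4](=[O:6])[O:9][OH:3])cc1>>C[C@@H:8]1[C@H:10](Cl)[O:3]1.Clc1ccc([C:4]([OH:6])=[O:9])cc1`: C8-O3, C10-O3 and H3-O6 form, and O3-H3 and O3-O9 break. The step drawn here, read from left to right, is an epoxidation of an alkene by a peracid (the Prilezhaev reaction).

What becomes of each reacting atom? O3 starts out bonded to O9 and H3 in `[O:6]=[C:4]([O:9][OH:3])c1ccc(Cl)cc1`, and it ends bonded to C8 and C10 in `C[C@H:8]1[O:3][C@H:10]1Cl`. That product holds a three-membered ring. The methyl group stays on C8 and the chlorine stays on C10, while C8-C10 drops to a single bond. H3 passes from O3 to O6. On the carbon C4, C4-O6 drops to a single bond and O9-C4 rises to a double bond. What remains of the oxidant is the acid `O=C(O)c1ccc(Cl)cc1`.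

Where do the structures of the path come from? The saddle point of this step and the minima on both sides were optimised at B3LYP-D3(BJ)/def2-SVP, and every other level here is a single point on those structures.

Three questions are open. What does each other level do to the barrier? How high is the barrier at each level? What reaction energy does each level give?

For the energies, here the level is B3LYP-D3(BJ)/def2-SVP in the gas phase, energies are told in electronic energy and a barrier is measured from the separated molecules, save where something else is named.

Start with the shifts. With the first single point on those structures, from B3LYP-D3(BJ)/def2-SVP to PBE0-D3(BJ)/def2-SVP//B3LYP-D3(BJ)/def2-SVP the barrier, counted from the separated molecules, rises by 3.7 kcal/mol; both barriers are in electronic energy in the gas phase. With the second, from B3LYP-D3(BJ)/def2-SVP to PBE0-D3(BJ)/def2-TZVP//B3LYP-D3(BJ)/def2-SVP the barrier, counted from the separated molecules, rises by 5.3 kcal/mol; both barriers are in electronic energy in the gas phase. The third single point brings another name of level, and from B3LYP-D3(BJ)/def2-SVP to ωB97X-D/def2-SVP//B3LYP-D3(BJ)/def2-SVP the barrier, counted from the separated molecules, rises by 10.5 kcal/mol; both barriers are in electronic energy in the gas phase. With the fourth, from B3LYP-D3(BJ)/def2-SVP to ωB97X-D/def2-TZVP//B3LYP-D3(BJ)/def2-SVP the barrier, counted from the separated molecules, rises by 12.0 kcal/mol; both barriers are in electronic energy in the gas phase.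

How high is the barrier itself, level by level? Keeping the structures of the saddle point and of the minima on both sides as B3LYP-D3(BJ)/def2-SVP gave them, the barrier in electronic energy above the separated molecules in the gas phase is 13.1 kcal/mol at B3LYP-D3(BJ)/def2-SVP, 16.8 kcal/mol at PBE0-D3(BJ)/def2-SVP, 18.4 kcal/mol at PBE0-D3(BJ)/def2-TZVP, 23.6 kcal/mol at ωB97X-D/def2-SVP and 25.1 kcal/mol at ωB97X-D/def2-TZVP.

What separates the two sides of the step in energy? The geometry's own level assigns a -49.9 kcal/mol reaction energy in electronic energy between the separate, relaxed molecules of the two sides at B3LYP-D3(BJ)/def2-SVP in the gas phase. The first single point assigns a -54.9 kcal/mol reaction energy in electronic energy between the separate, relaxed molecules of the two sides at PBE0-D3(BJ)/def2-SVP//B3LYP-D3(BJ)/def2-SVP in the gas phase. The second gives the step a -52.2 kcal/mol reaction energy in electronic energy between the separate, relaxed molecules of the two sides at PBE0-D3(BJ)/def2-TZVP//B3LYP-D3(BJ)/def2-SVP in the gas phase. From the third comes a -55.4 kcal/mol reaction energy in electronic energy between the separate, relaxed molecules of the two sides at ωB97X-D/def2-SVP//B3LYP-D3(BJ)/def2-SVP in the gas phase. The fourth closes the series with a -52.5 kcal/mol reaction energy in electronic energy between the separate, relaxed molecules of the two sides at ωB97X-D/def2-TZVP//B3LYP-D3(BJ)/def2-SVP in the gas phase.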